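Question: how high is the barrier of `C[c:3]1o[c:2](C)[cH:1][cH:9]1.c1coc(C[CH:6]=[O:7])c1>>C[C@@:3]12O[C@@:2](C)([CH:1]=[CH:9]1)[O:7][C@H:6]2Cc1ccco1` at each level of theory applied to one set of optimised structures, and what reaction energy comes with it?

Two bonds form: C3-C6 and C2-O7. No bond breaks outright in the drawing. Instead, C6-O7 drops to a single bond, C3-C9 and C1-C2 each drop to a single bond, and C9-C1 rises to a double bond. The methyl groups stay on C3 and C2, and the ring oxygen stays bonded to both of these atoms. In the product, C3 and C2 are therefore linked three ways: through that oxygen, through C9 and C1, and through C6 and O7. The furan ring of the aldehyde partner, `[O:7]=[CH:6]Cc1ccco1`, stays as drawn, attached through its methylene group to C6.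

As drawn, from left to right, this step is a hetero-Diels-Alder reaction of a diene with a heterodienophile.

The saddle point and the minima on both sides were optimised at B3LYP-D3(BJ)/def2-SVP, and every other level is a single point on those structures. At the saddle point the reacting atoms form a ring of six atoms, and the transition state is endo.

Three questions are open. How high does this saddle point stand above the two separated molecules? Does the product side lie above or below them? What does each further level assign to the same structures?

Unless something else is named, an energy here is an electronic energy at B3LYP-D3(BJ)/def2-SVP in the gas phase and a barrier is counted from the separated molecules. For the level of the optimisation, the calculation finds a 17.1 kcal/mol barrier above the separated molecules, in electronic energy at B3LYP-D3(BJ)/def2-SVP in the gas phase. The two sides are separated by a reaction energy of 1.5 kcal/mol between the separate, relaxed molecules of the two sides, in electronic energy at B3LYP-D3(BJ)/def2-SVP in the gas phase.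

The next level to take is B3LYP/def2-SVP, which carries the same name with the dispersion term left out. On the same structures it assigns a 27.2 kcal/mol barrier above the separated molecules, in electronic energy at B3LYP/def2-SVP//B3LYP-D3(BJ)/def2-SVP in the gas phase. For the two sides it assigns a reaction energy of 11.3 kcal/mol between the separate, relaxed molecules of the two sides, in electronic energy at B3LYP/def2-SVP//B3LYP-D3(BJ)/def2-SVP in the gas phase. What does the dispersion term do to the barrier? At B3LYP-D3(BJ)/def2-SVP, in electronic energy, the D3(BJ) dispersion term lowers the barrier, counted from the separated molecules, by 10.1 kcal/mol.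

Now a different functional on the same basis set, PBE0-D3(BJ)/def2-SVP. Its single point yields a 13.7 kcal/mol barrier above the separated molecules, in electronic energy at PBE0-D3(BJ)/def2-SVP//B3LYP-D3(BJ)/def2-SVP in the gas phase, and for the two sides it yields a reaction energy of -5.6 kcal/mol between the separate, relaxed molecules of the two sides, in electronic energy at PBE0-D3(BJ)/def2-SVP//B3LYP-D3(BJ)/def2-SVP in the gas phase. Against the level of the optimisation, from B3LYP-D3(BJ)/def2-SVP to PBE0-D3(BJ)/def2-SVP//B3LYP-D3(BJ)/def2-SVP the barrier, counted from the separated molecules, falls by 3.4 kcal/mol; both barriers are in electronic energy in the gas phase.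

The name M06-2X/6-31G(d) brings a new functional and a new basis set. This single point returns a 16.2 kcal/mol barrier above the separated molecules, in electronic energy at M06-2X/6-31G(d)//B3LYP-D3(BJ)/def2-SVP in the gas phase. Its figure for the two sides is a reaction energy of -6.0 kcal/mol between the separate, relaxed molecules of the two sides, in electronic energy at M06-2X/6-31G(d)//B3LYP-D3(BJ)/def2-SVP in the gas phase. Set beside the level of the optimisation, from B3LYP-D3(BJ)/def2-SVP to M06-2X/6-31G(d)//B3LYP-D3(BJ)/def2-SVP the barrier, counted from the separated molecules, moves by 0.9 kcal/mol: the two values count as about the same; both barriers are in electronic energy in the gas phase.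

Two levels on a triple-zeta basis set remain. The first, ωB97X-D/def2-TZVP, comes out with a 20.9 kcal/mol barrier above the separated molecules, in electronic energy at ωB97X-D/def2-TZVP//B3LYP-D3(BJ)/def2-SVP in the gas phase, along with a reaction energy of 0.5 kcal/mol between the separate, relaxed molecules of the two sides, in electronic energy at ωB97X-D/def2-TZVP//B3LYP-D3(BJ)/def2-SVP in the gas phase. Its shift reads as follows in full: from B3LYP-D3(BJ)/def2-SVP to ωB97X-D/def2-TZVP//B3LYP-D3(BJ)/def2-SVP the barrier, counted from the separated molecules, rises by 3.8 kcal/mol; both barriers are in electronic energy in the gas phase.

The second, ωB97M-V/def2-TZVP, comes out with a 17.8 kcal/mol barrier above the separated molecules, in electronic energy at ωB97M-V/def2-TZVP//B3LYP-D3(BJ)/def2-SVP in the gas phase, along with a reaction energy of -4.0 kcal/mol between the separate, relaxed molecules of the two sides, in electronic energy at ωB97M-V/def2-TZVP//B3LYP-D3(BJ)/def2-SVP in the gas phase. For this last level, from B3LYP-D3(BJ)/def2-SVP to ωB97M-V/def2-TZVP//B3LYP-D3(BJ)/def2-SVP the barrier, counted from the separated molecules, moves by 0.7 kcal/mol: the two values count as about the same; both barriers are in electronic energy in the gas phase.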